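Start with the drawing and nothing else: `C[C@@H:3]1[C:9](=O)[CH:8]=[C:4]1c1ccccc1Cl`. It holds a ring of four carbons, a cyclobutenone. C3 carries a methyl group and one hydrogen, and it is bonded to the carbonyl carbon C9. On its other side C9 is joined to C8, a ring carbon with one hydrogen. C8 is double-bonded to C4, and C4 carries the chlorophenyl group, whose chlorine stands on the ring position next to the point of attachment. C4 is also bonded to C3, and that completes the ring. The drawing on the other path, `C[C@H:3]1[C:9](=O)[CH:8]=[C:4]1c1ccccc1Cl`, has the same connections and differs in the sense drawn at C3. The two drawings are mirror images, and either enantiomer can take either path.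

What has to change? C9-C3 breaks. C9-C8 rises to a double bond, C4-C3 rises to a double bond, and C8-C4 drops to a single bond. The ring opens to a chain with a ketene at its end. Written with labels, the Z-alkene step is `C[C@@H:3]1[C:9](=O)[CH:8]=[C:4]1c1ccccc1Cl>>C/[CH:3]=[C:4](\c1ccccc1Cl)[CH:8]=[C:9]=O`.

Both paths share this list of changes. The fork lies in the name: the Z-alkene path ends in `C/[CH:3]=[C:4](/[CH:8]=[C:9]=O)c1ccccc1Cl`, the E-alkene path in `C/[CH:3]=[C:4](\[CH:8]=[C:9]=O)c1ccccc1Cl`. The two products differ in the arrangement about the double bond between C3 and C4.

The drawings leave three things open. How far has C9-C3 stretched at each saddle point? How high is each barrier from the common zero? And what, if anything, separates the two transition states?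

Take the Z-alkene path. Its optimised saddle point has C9-C3 at 2.09 Å at the Z-alkene transition state. Put the same question to the E-alkene path, and the calculation shows C9-C3 at 2.12 Å at the E-alkene transition state. Before any talk of how far the changes have come, a word on terms: by bond order is meant the Wiberg bond order in the IAO basis, at B3LYP-D3(BJ)/def2-SVP. Where do these saddle points stand between reactant and product? In the calculation, the transition state is central in both paths.

Now the heights, and for them a convention: energies are given in electronic energy at ωB97M-V/def2-TZVP//B3LYP-D3(BJ)/def2-SVP in the gas phase, unless something else is named, and a barrier is counted from the reactant at its lowest located minimum. How high is each barrier, then? Computed from that common zero, going from the E-alkene path to the Z-alkene path lowers the barrier in electronic energy above the reactant at its lowest located minimum at ωB97M-V/def2-TZVP//B3LYP-D3(BJ)/def2-SVP in the gas phase by 4.0 kcal/mol, from 32.4 kcal/mol to 28.4 kcal/mol. What verdict do these two numbers carry? The Z-alkene path is favoured over the E-alkene path, of the paths computed.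

A sceptic still wants to know what separates the two transition states. One thing to test is the bond that is breaking. Set side by side, C9-C3 at the E-alkene transition state, 2.12 Å, and that bond at the Z-alkene transition state, 2.09 Å, are about the same. Does the gap come with a difference between the two products? Here the reaction energy in electronic energy between the separate, relaxed molecules of the two sides at ωB97M-V/def2-TZVP//B3LYP-D3(BJ)/def2-SVP in the gas phase on the E-alkene path, 1.1 kcal/mol, and that on the Z-alkene path, 0.6 kcal/mol, are about the same. One check remains, the barriers from the geometry optimisation itself: the barrier in electronic energy above the reactant at its lowest located minimum at B3LYP-D3(BJ)/def2-SVP in the gas phase on the Z-alkene path, 25.7 kcal/mol, is lower than that on the E-alkene path, 29.5 kcal/mol.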